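Two bonds have to be made in `[N-:2]=[N+:4]=[O:7].FC(F)C[C:3]#[CH:5]>>FC(F)C[c:3]1[o:7][n:4][n:2][cH:5]1`: O7-C3 and N2-C5. As drawn, from left to right, this step is a 1,3-dipolar cycloaddition of nitrous oxide to an alkyne. O7 is the oxygen end of the nitrous oxide and N2 its terminal nitrogen. C3 and C5 are the two alkyne carbons: C3 carries a methylene group with a difluoromethyl end, and C5 carries a hydrogen. Nothing has to be cut outright, as O7-N4, N4-N2 and C3-C5 all stay as links of the product's ring of five atoms. At the saddle point the reacting atoms form a ring of five atoms. That saddle point and the minima on both sides were optimised at B3LYP-D3(BJ)/def2-SVP, and every other level named here is a single point on those geometries. How high is the barrier at the level of the optimisation, what does each single point give, and how far apart do these numbers lie?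

The setting, unless another is named: electronic energy, B3LYP-D3(BJ)/def2-SVP, the gas phase, with a barrier measured from the separated molecules. The step has a barrier of 23.0 kcal/mol in electronic energy above the separated molecules at B3LYP-D3(BJ)/def2-SVP in the gas phase. The first single point returns a barrier of 26.8 kcal/mol in electronic energy above the separated molecules at B3LYP/def2-SVP//B3LYP-D3(BJ)/def2-SVP in the gas phase. A change of basis set comes next, with a barrier of 20.8 kcal/mol in electronic energy above the separated molecules at B3LYP-D3(BJ)/6-31G(d)//B3LYP-D3(BJ)/def2-SVP in the gas phase. A different functional then enters, and the calculation has a barrier of 27.5 kcal/mol in electronic energy above the separated molecules at ωB97X-D/def2-SVP//B3LYP-D3(BJ)/def2-SVP in the gas phase. The last single point, on a further basis set, returns a barrier of 30.9 kcal/mol in electronic energy above the separated molecules at ωB97X-D/def2-TZVP//B3LYP-D3(BJ)/def2-SVP in the gas phase.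

Now the reaction energies, in the same order of levels. The optimisation level has a reaction energy of -45.7 kcal/mol in electronic energy between the separate, relaxed molecules of the two sides at B3LYP-D3(BJ)/def2-SVP in the gas phase. The first single point comes to a reaction energy of -42.0 kcal/mol in electronic energy between the separate, relaxed molecules of the two sides at B3LYP/def2-SVP//B3LYP-D3(BJ)/def2-SVP in the gas phase. With the change of basis set there stands a reaction energy of -50.6 kcal/mol in electronic energy between the separate, relaxed molecules of the two sides at B3LYP-D3(BJ)/6-31G(d)//B3LYP-D3(BJ)/def2-SVP in the gas phase. The different functional has a reaction energy of -48.9 kcal/mol in electronic energy between the separate, relaxed molecules of the two sides at ωB97X-D/def2-SVP//B3LYP-D3(BJ)/def2-SVP in the gas phase. The last single point returns a reaction energy of -43.0 kcal/mol in electronic energy between the separate, relaxed molecules of the two sides at ωB97X-D/def2-TZVP//B3LYP-D3(BJ)/def2-SVP in the gas phase.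

Each single point can now be set against the level of the optimisation. For the first of them, going from B3LYP-D3(BJ)/def2-SVP to B3LYP/def2-SVP//B3LYP-D3(BJ)/def2-SVP, in electronic energy in the gas phase, raises the barrier, counted from the separated molecules, by 3.8 kcal/mol. For the change of basis set, going from B3LYP-D3(BJ)/def2-SVP to B3LYP-D3(BJ)/6-31G(d)//B3LYP-D3(BJ)/def2-SVP, in electronic energy in the gas phase, lowers the barrier, counted from the separated molecules, by 2.2 kcal/mol. For the different functional, going from B3LYP-D3(BJ)/def2-SVP to ωB97X-D/def2-SVP//B3LYP-D3(BJ)/def2-SVP, in electronic energy in the gas phase, raises the barrier, counted from the separated molecules, by 4.5 kcal/mol. With the further basis set, going from B3LYP-D3(BJ)/def2-SVP to ωB97X-D/def2-TZVP//B3LYP-D3(BJ)/def2-SVP, in electronic energy in the gas phase, raises the barrier, counted from the separated molecules, by 7.9 kcal/mol.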